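How do I think this step through from the drawn structures: `C(#C)CCO[C@@H]1C=CC(=O)[C@@H](C[OH:2])O1.N1(CCCC1)c1cc[n+:8]([C:9](C(C)C)=O)cc1.O=C([O-:5])C(C)C>>CC([C:9]([O:2]C[C@H]1O[C@@H](C=CC1=O)OCCC#C)=O)C.CC(C)C([OH:5])=O.c1c[n:8]ccc1N1CCCC1`?

Begin by naming the bonds. O2-C9 forms and H2-O5 forms, while C9-N8 breaks and O2-H2 breaks. The change drawn is an acyl transfer from an acyl pyridinium ion to an alcohol, with a carboxylate taking the proton.

Now look at what sits on those atoms. O2 is the oxygen of the hydroxymethyl group of the substrate, and H2 is its hydrogen. That group stands on a carbon of the six-membered ring, and this carbon is bonded to the ring oxygen and to the carbonyl carbon of the ring. C9 is the carbonyl carbon of the isobutyryl group; it bears an isopropyl group and is bonded to N8. N8 carries the formal positive charge of the pyridinium ring, and a pyrrolidine ring is attached at the carbon para to N8. O5 is an oxygen of the isobutyrate, which carries a formal negative charge.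

With the partners read, ask about geometry. How close are O2 and C9 at the saddle, and where does H2 stand between O2 and O5? The saddle point shows lengths of 2.04 Å for O2-C9 and 1.12 Å for H2-O5 and 1.51 Å for C9-N8 and 1.32 Å for O2-H2. Beside these stand C9-N8 at 1.45 Å in the path's first minimum and O2-H2 at 1.00 Å at the path's start, and likewise O2-C9 at 1.36 Å at the path's end and H2-O5 at 0.98 Å at the product end.

Wiberg bond orders stem from GFN2-xTB. Which of the two new bonds has come further, and how much of each old bond remains? For the two new bonds, the optimised structure shows a bond order of 0.27 for O2-C9 at the saddle point and a bond order of 0.55 for H2-O5. For the two old bonds, it has a bond order of 0.85 for C9-N8 and a bond order of 0.28 for O2-H2.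

Now you can ask how high the step climbs. Gas-phase electronic energy is meant, counted from the minimum at the start of the path; in that minimum the molecules form a single complex. OrbMol v2 (a neural network potential) produced energies and geometries. The potential approximates ωB97M-V/def2-TZVPD. A small network taught on like steps at the potential's target DFT level adjusted the electronic energies and left the geometries unchanged. The calculation finds a barrier of 9.6 kcal/mol. And where does the step finish? Its products come out with a reaction energy of -14.6 kcal/mol between the minima at either end, with the products together as one complex. The start is one located arrangement of the partners, in one conformer, which need not be the lowest. Zero-point energy is missing from the electronic energies, while a hydrogen moves in this step. At the end of this path the pyridine has left the carbon; a shallow tetrahedral adduct on the way is not ruled out at the reference level.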